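Student: What has to happen to the bonds in `CN(C)[C:2](=O)[CH:7](C)[C-:8]=[NH2+:4]>>CN(C)[C:2](=O)/[C:8]([NH2:4])=[CH:7]/C`, and how high is the barrier of that step?

Tutor: The bond to be made is C2-C8, and the bond to be broken is C2-C7. This step is classed by the bonds that change in it: a carbon-carbon bond forms, a carbon-carbon bond breaks, a carbon-carbon single bond becomes a double bond and a carbon-nitrogen double bond becomes a single bond; the other members are steps that start from one molecule, taken from a public data set and computed anew, that share this pattern. The class takes in which changing bonds share an atom and leaves out all else in a structure; in size the members go up to 9 non-hydrogen atoms. Start with the reactant, `C[CH:7]([C-:8]=[NH2+:4])[C:2](=O)N(C)C`. C2 is the carbonyl carbon of the dimethylamide group, and in this molecule it is attached to C7. C7 also bears a methyl group, one hydrogen and C8. C8 bears no hydrogen: its two bonded neighbours are C7 and N4, joined to N4 by a double bond as drawn. The formal negative charge stands on C8 and the formal positive charge on N4, which carries two hydrogens, and the molecule as a whole is neutral. At the saddle point, C2, C7 and C8 form a three-membered ring, and N4 lies outside it. C8-N4 drops to a single bond, and C8-C7 rises to a double bond. In the product, `C/[CH:7]=[C:8](\[NH2:4])[C:2](=O)N(C)C`, C8 bears the carbonyl carbon C2, an amino group and the double bond to C7, and neither formal charge remains. The two barriers told here count from the minimum at the reactant end of the path; in this class one molecule passes through the saddle point; all at B3LYP-D3(BJ)/def2-SVP in the gas phase, the geometries and harmonic frequencies too. At absolute zero the vibrations still hold energy, the zero-point energy; its change up to the saddle point corrects the electronic barrier. The electronic barrier of this step, 26.5 kcal/mol, becomes 25.2 kcal/mol with zero-point energy: the correction amounts to -1.3 kcal/mol. 114 steps counted for the class: a median correction of -1.7 kcal/mol, four in five between -2.2 kcal/mol and -1.3 kcal/mol; this step's correction lies at the upper end of that range. The rule to carry over: electronic barrier less 1.7 kcal/mol gives the barrier with zero-point energy, within 0.5 kcal/mol for at least four in five counted steps. What the median correction gives here, 24.8 kcal/mol, misses the computed 25.2 kcal/mol by 0.4 kcal/mol: inside the margin.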